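`Fc1ccccc1[C:9]#[N+:4][O-:6].FC(F)(F)[C:2]#[CH:1]`

The ring of atoms in which the bonds change at the saddle point has five members, C9, N4, O6, C2 and C1, and all five can be picked out of the reaction as drawn: `Fc1ccccc1[C:9]#[N+:4][O-:6].FC(F)(F)[C:2]#[CH:1]>>Fc1ccccc1-[c:9]1[n:4][o:6][c:2](C(F)(F)F)[cH:1]1`. As drawn, from left to right, this step is a 1,3-dipolar cycloaddition of a nitrile oxide to an alkyne. On the left, C9 carries the fluorophenyl ring and is joined to N4, which carries O6; the second molecule offers C2, bearing the trifluoromethyl group, and C1, bearing its hydrogen. Two new bonds have to form, C9-C1 and O6-C2. The trifluoromethyl group stays on C2, so in the product that carbon is bonded to O6, and C1 with its hydrogen stands between C2 and C9.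

A chemist planning this step wants a number for the barrier, and a barrier always belongs to some level. Here the saddle point and the minima on both sides were optimised at B3LYP-D3(BJ)/def2-SVP in the gas phase, and each further level is a single point on those structures. How high is the barrier at the level of the optimisation? What energy does the step release? What do the other two levels give for the same two quantities, and how large is each shift?

Unless the sentence names something else, read every energy as electronic energy at B3LYP-D3(BJ)/def2-SVP in the gas phase and every barrier as measured from the separated molecules. For the two molecules meeting at the saddle point, the calculation finds a barrier of 8.3 kcal/mol in electronic energy above the separated molecules at B3LYP-D3(BJ)/def2-SVP in the gas phase. From the reactants to the product, the step comes out with a reaction energy of -84.1 kcal/mol in electronic energy between the separate, relaxed molecules of the two sides at B3LYP-D3(BJ)/def2-SVP in the gas phase.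

The structures stay as they are for the next two levels. Single points with B3LYP/def2-SVP come first, and for the saddle point they give a barrier of 13.8 kcal/mol in electronic energy above the separated molecules at B3LYP/def2-SVP//B3LYP-D3(BJ)/def2-SVP in the gas phase. For the whole step, the same single points give a reaction energy of -78.6 kcal/mol in electronic energy between the separate, relaxed molecules of the two sides at B3LYP/def2-SVP//B3LYP-D3(BJ)/def2-SVP in the gas phase. At B3LYP-D3(BJ)/def2-SVP, in electronic energy, the D3(BJ) dispersion term lowers the barrier, counted from the separated molecules, by 5.5 kcal/mol.

Once again on the structures from the optimisation, a further single point on the saddle point gives a barrier of 11.2 kcal/mol in electronic energy above the separated molecules at M06-2X/6-31G(d)//B3LYP-D3(BJ)/def2-SVP in the gas phase. The whole step, reactants to product, comes to a reaction energy of -91.8 kcal/mol in electronic energy between the separate, relaxed molecules of the two sides at M06-2X/6-31G(d)//B3LYP-D3(BJ)/def2-SVP in the gas phase. In electronic energy in the gas phase, the change from B3LYP-D3(BJ)/def2-SVP to M06-2X/6-31G(d)//B3LYP-D3(BJ)/def2-SVP raises the barrier, counted from the separated molecules, by 2.9 kcal/mol. Outside that comparison, ωB97M-V/def2-TZVP, which benchmarks usually find more accurate, gives this step a reaction energy of -87.3 kcal/mol on the same geometries. ωB97M-V/def2-TZVP also gives this step a barrier of 12.7 kcal/mol, though it may overshoot there.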